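`C[CH:2]=[O:4].C[C:6](C)=[CH:9]N`

Look at the ring in which everything happens: at the saddle point the reacting atoms C2, O4, C9 and C6 form a ring of four atoms. Where do they come from? C2 and O4 are the carbonyl carbon and oxygen of `C[CH:2]=[O:4]`. C6 and C9 are the two alkene carbons of `C[C:6](C)=[CH:9]N`; C6 carries two methyl groups, and C9 carries the amino group. Now read the product, `C[C@@H:2]1[O:4][C@H:9](N)[C:6]1(C)C`. Which bonds must be made? C6-C2 forms, and C9-O4 forms. And the two double bonds you started with? C6-C9 drops to a single bond, and C2-O4 drops to a single bond. The whole step is `C[CH:2]=[O:4].C[C:6](C)=[CH:9]N>>C[C@@H:2]1[O:4][C@H:9](N)[C:6]1(C)C`.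

You can draw all of that by hand. What you still need to ask is this: how high is the barrier, and how far does the answer depend on the level at which you ask? One convention before any energy: barriers are counted from the separated molecules; unless something else is named they are given in electronic energy, in the gas phase, at B3LYP-D3(BJ)/def2-SVP. The saddle point and the minima on both sides were optimised at B3LYP-D3(BJ)/def2-SVP, and every other level is a single point on those structures. At the geometry's own level, the calculation finds a barrier of 31.3 kcal/mol in electronic energy above the separated molecules at B3LYP-D3(BJ)/def2-SVP in the gas phase.

Take next the level with the same name minus the correction term. What do you get for this step there? You get a barrier of 38.2 kcal/mol in electronic energy above the separated molecules at B3LYP/def2-SVP//B3LYP-D3(BJ)/def2-SVP in the gas phase. Set against the starting value, going from B3LYP-D3(BJ)/def2-SVP to B3LYP/def2-SVP//B3LYP-D3(BJ)/def2-SVP, in electronic energy in the gas phase, raises the barrier, counted from the separated molecules, by 6.9 kcal/mol.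

Now the remaining level, which has another name and another basis set. For the same step the computed result is a barrier of 30.7 kcal/mol in electronic energy above the separated molecules at ωB97M-V/def2-TZVP//B3LYP-D3(BJ)/def2-SVP in the gas phase. And what is the shift this time? Here, going from B3LYP-D3(BJ)/def2-SVP to ωB97M-V/def2-TZVP//B3LYP-D3(BJ)/def2-SVP, in electronic energy in the gas phase, moves the barrier, counted from the separated molecules, by 0.6 kcal/mol, which counts as about the same.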